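In `C[C:2]1=[C:5](c2cccc(Cl)c2)[CH2:4][N:8]=[N:3][CH2:7]1>>C[C:2]([C:5](c1cccc(Cl)c1)=[CH2:4])=[CH2:7].[N:8]#[N:3]`, C4-N8 and C7-N3 break. C4-C5 rises to a double bond and C2-C7 rises to a double bond, while C5-C2 drops to a single bond. N3-N8 gains a third bond order, ending as the triple bond of dinitrogen.

Which atoms take part? C2, C5, C4, N8, N3 and C7 make up the six-membered ring of the reactant. The methyl group stands on C2 and the chlorophenyl group on C5, and both groups stay where they are in the diene. As drawn, from left to right, this step is a retro-Diels-Alder loss of dinitrogen from a 3,6-dihydropyridazine to a diene.

Where do the structures come from? The saddle point and the minima on both sides were optimised at B3LYP-D3(BJ)/def2-SVP. Every other level here is a single point on those structures.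

How high is the saddle point, then, and what do the other levels give for it? For the energies, what follows is electronic energy at B3LYP-D3(BJ)/def2-SVP in the gas phase wherever nothing else is named, with each barrier counted from the reactant at its lowest located minimum. The step has a barrier of 11.7 kcal/mol in electronic energy above the reactant at its lowest located minimum at B3LYP-D3(BJ)/def2-SVP in the gas phase.

Next by name comes the level that changes the basis set alone, and its single point on the same structures yields a barrier of 10.0 kcal/mol in electronic energy above the reactant at its lowest located minimum at B3LYP-D3(BJ)/def2-TZVP//B3LYP-D3(BJ)/def2-SVP in the gas phase.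

The remaining level gives the step a barrier of 15.8 kcal/mol in electronic energy above the reactant at its lowest located minimum at ωB97X-D/6-311+G(d,p)//B3LYP-D3(BJ)/def2-SVP in the gas phase.

What energy lies between the two sides of the step? The step as drawn comes with a reaction energy of -28.8 kcal/mol in electronic energy between the separate, relaxed molecules of the two sides at B3LYP-D3(BJ)/def2-SVP in the gas phase. The level with the other basis set assigns the step a reaction energy of -35.1 kcal/mol in electronic energy between the separate, relaxed molecules of the two sides at B3LYP-D3(BJ)/def2-TZVP//B3LYP-D3(BJ)/def2-SVP in the gas phase. The remaining level assigns it a reaction energy of -31.1 kcal/mol in electronic energy between the separate, relaxed molecules of the two sides at ωB97X-D/6-311+G(d,p)//B3LYP-D3(BJ)/def2-SVP in the gas phase.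

How large is each shift of the barrier, and in which direction does it go? Taking the levels in the same order, set against B3LYP-D3(BJ)/def2-SVP, B3LYP-D3(BJ)/def2-TZVP//B3LYP-D3(BJ)/def2-SVP lowers the barrier, counted from the reactant at its lowest located minimum, by 1.7 kcal/mol, both in electronic energy in the gas phase. For the remaining level, set against B3LYP-D3(BJ)/def2-SVP, ωB97X-D/6-311+G(d,p)//B3LYP-D3(BJ)/def2-SVP raises the barrier, counted from the reactant at its lowest located minimum, by 4.1 kcal/mol, both in electronic energy in the gas phase.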